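In `CC(=O)/[CH:3]=[N+:5](/C)[O-:6].C1CC[C:2](=[S:8])C1>>CC(=O)[C@@H:3]1[N:5](C)[O:6][C:2]2(CCCC2)[S:8]1`, one molecule has at C3 one hydrogen and an acetyl group, whose carbonyl carbon is joined directly to C3. C3 is double-bonded to N5, and N5 carries a methyl group, O6 and a formal positive charge. O6 is bonded to N5 alone and bears the formal negative charge. C3, N5 and O6 thus make a chain of three atoms.

The other molecule is a five-membered carbon ring that carries one thiocarbonyl group. Its ring atom C2 is double-bonded to S8, and S8 has no other neighbour.

Across the arrow C3 is bonded to S8 and O6 to C2, so two bonds form: C3-S8 and O6-C2. C3-N5 drops to a single bond, and S8-C2 drops to a single bond. The product holds a new five-membered ring. N5 keeps its methyl group, C3 keeps its acetyl group, and C2 belongs to both rings. The formal charges on N5 and O6 are gone from the drawing.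

The step drawn here, read from left to right, is a 1,3-dipolar cycloaddition of a nitrone to a thiocarbonyl group.

Now the path, from the reactant end onward. Unless the sentence names something else, read every energy as electronic energy at B3LYP-D3(BJ)/def2-SVP in the gas phase and every barrier as measured from the complex of the two partners. Bond orders are Wiberg bond orders in the IAO basis. The pairs to look at are C3 with S8 and O6 with C2. Once 24% of the stretch of the path in which the bonds change lies behind, the electronic energy at B3LYP-D3(BJ)/def2-SVP in the gas phase has come to 4.4 kcal/mol above the complex of the two partners; C3-S8 measures 2.73 Å (bond order 0.11), O6-C2 measures 2.33 Å (0.16).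

Where on that stretch does the transition state stand? The transition state lies at 51% of the stretch of the path in which the bonds change.

How high is the transition state? The calculation puts the climb at a 6.9 kcal/mol barrier at B3LYP-D3(BJ)/def2-SVP in the gas phase, in electronic energy, above the complex of the two partners. Beside it stands a 7.5 kcal/mol barrier at ωB97M-V/def2-TZVP//B3LYP-D3(BJ)/def2-SVP in the gas phase, in electronic energy, above the complex of the two partners.

Does the transition state count as early or late, judged by its two forming bonds? At the transition state the two forming bonds stand, on average, at 39% of their change in bond order; under 40% counts as early and over 60% as late, so it is early; the per cent of the stretch measures something else, the place on the way. Along the path the bonds change in one stage.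

At the transition state the reacting atoms form a ring of five atoms. The arrangement is s-cis: the non-reacting carbonyl group on C3 has its oxygen on the same side of its bond to C3 as the double bond C3-N5.

On the product side of the transition state, C3-S8 and O6-C2 are again the bonds to read. Once 99% of the stretch of the path in which the bonds change lies behind, the electronic energy at B3LYP-D3(BJ)/def2-SVP in the gas phase has come to 8.4 kcal/mol below the complex of the two partners; C3-S8 measures 1.99 Å (bond order 0.81), O6-C2 measures 1.48 Å (0.89).

From the point at 99% of that stretch the energy has 2.1 kcal/mol yet to fall to the minimum at the product end of the path. In the calculation the step has a reaction energy of -10.5 kcal/mol at B3LYP-D3(BJ)/def2-SVP in the gas phase, in electronic energy, between the minima at the two ends of the path.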